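The forecaster in this case could see the structures, the bonds that change, the level and the medium; it could see no number of the calculation. The step as drawn is `[H]/N=[C:7](\N)[NH:5]C[C:1](O)=[O:2]>>[H]/N=[C:7](\N)[O:2][C:1]1(O)C[NH:5]1`. In the reactant, N5 is bonded to the guanidine carbon C7 and to a methylene carbon. That methylene carbon is bonded to the carboxyl carbon C1, which carries a hydroxyl group and the carbonyl oxygen O2. In the product, N5, C1 and the methylene carbon make up a three-membered ring, and O2 links C1 to C7. Two bonds form and one breaks: N5-C1 forms, C7-O2 forms and N5-C7 breaks. C1-O2 drops to a single bond.

The forecaster pictured N5 swinging toward C1 and O2 reaching across to C7 in one motion. The forecaster judged the product badly disfavoured because it would give up the carbonyl double bond for a saturated three-membered ring. It concluded that the step should be strongly uphill. It reasoned that the saddle point should therefore be late and close to the product in geometry. The forecaster reasoned that its barrier should come from the price of breaking N5-C7 while a three-membered ring closes at a carbonyl carbon. It assumed that the forming N5-C1 and the breaking N5-C7 should stand at equal distances at the saddle point.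

Turning to the energies, the level is M06-2X/def2-TZVP//B3LYP-D3(BJ)/def2-SVP in the gas phase and the energies are given in electronic energy, unless something else is named; a barrier is counted from the minimum at the reactant end of the path. The step carries a 32.3 kcal/mol reaction energy in electronic energy between the minima at the two ends of the path at M06-2X/def2-TZVP//B3LYP-D3(BJ)/def2-SVP in the gas phase. The climb to the saddle point comes out as a barrier of 89.0 kcal/mol in electronic energy above the minimum at the reactant end of the path at M06-2X/def2-TZVP//B3LYP-D3(BJ)/def2-SVP in the gas phase. For this quantity, the blind forecast of 55.0 kcal/mol for the barrier in electronic energy above the minimum at the reactant end of the path at M06-2X/def2-TZVP//B3LYP-D3(BJ)/def2-SVP in the gas phase came out 34.0 kcal/mol too low.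

The optimised saddle point has a single imaginary frequency of 599i cm-1. Its ring-closing distance is N5-C1 measuring 1.49 Å at the transition state. The forecast of 1.90 Å for N5-C1 came out 0.41 Å too long. The bond that is given up runs from N5-C7 measuring 1.40 Å at the reactant end of the path to N5-C7 measuring 1.81 Å at the transition state. As to this distance, the forecast of 1.90 Å for N5-C7 came out 0.09 Å too long, which counts as a hit. The link from oxygen to the guanidine carbon shows C7-O2 measuring 1.71 Å and then C7-O2 measuring 1.35 Å at the product end of the path.

Lengths alone leave open how far each bond has changed, and a second measure is needed. Here the charges are IAO charges and the bond orders are of Wiberg's kind, in the IAO basis, at B3LYP-D3(BJ)/def2-SVP. The saddle point carries N5-C1 with a bond order of 0.81 at the transition state, N5-C7 with a bond order of 0.49 and C7-O2 with a bond order of 0.51. The old carbonyl link stands at C1-O2 with a bond order of 1.07. The atom O2 carries -0.45 e on O2 at the reactant end of the path and then -0.54 e on O2 at the transition state. The atom C7 carries 0.35 e on C7 at the reactant end of the path and then 0.45 e on C7 at the transition state. The atom N5 carries -0.36 e on N5 at the reactant end of the path and then -0.30 e on N5 at the transition state.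

The sequence of events can now be read. Along the path the bonds change in one stage. Along the path N5-C1 changes before C7-O2, and along the path N5-C7 and C7-O2 change together. In terms of progress, N5-C1 stands at 84% of its change in bond order at the transition state. For the other two bonds, N5-C7 stands at 55% of its change in bond order, and C7-O2 stands at 49% of its change in bond order. The three forming and breaking bonds have made 63% of their change in bond order on average. On the position of the saddle point, the blind forecast that the transition state would be late holds: the saddle point is late.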